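This case opens at the reactant end of the path, where every bond still stands as drawn on the left of the reaction: `CC(C)(C)OC[CH:3]=[O+:7][BH3-:6]>>CC(C)(C)OC[CH2:3][O:7][BH2:6]`. The left-hand species is a single molecule. B6 carries three hydrogens, H6 among them, and is bound to O7; O7 is joined by a double bond to C3. Formal charges stand on B6 and O7, minus on the boron and plus on the oxygen. C3 carries one hydrogen of its own and a methylene carbon, and that methylene group leads through an ether oxygen to a tert-butyl group, which keeps all its bonds on both sides of the arrow. On the right-hand side the formal charges are gone: C3 carries two hydrogens, O7 is joined to C3 and to B6 by single bonds, and B6 keeps two hydrogens.

The step drawn here, read from left to right, is a hydride shift from boron to carbon in the Lewis adduct of a borane and a carbonyl compound.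

The drawing fixes what has to happen to the bonds. H6-C3 forms and B6-H6 breaks, and C3-O7 drops to a single bond. B6 and C3 are both bound to O7, so H6 passes from one neighbour of O7 to the other. O7 itself stays bound to C3 and to B6 on both sides of the arrow. What the drawing leaves open is the height of this passage and the place of its saddle point along the path.

For these questions, energies are given in electronic energy at B3LYP-D3(BJ)/def2-SVP in the gas phase, unless something else is named, and a barrier is counted from the minimum at the reactant end of the path. For the state of each bond, bond orders are Wiberg bond orders in the IAO basis.

The atoms to look at are H6 and its two partners, B6 and C3. 1% into the stretch of the path in which the bonds change, the electronic energy at B3LYP-D3(BJ)/def2-SVP in the gas phase stands at 15.1 kcal/mol above the minimum at the reactant end of the path; H6-C3 is 2.16 Å long (bond order 0.04), B6-H6 is 1.23 Å long (0.91).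

Where does the transition state lie? The transition state comes at 14% of the stretch of the path in which the bonds change. How high does it stand? The climb comes out as a barrier of 15.5 kcal/mol in electronic energy above the minimum at the reactant end of the path at B3LYP-D3(BJ)/def2-SVP in the gas phase. Beside it stands a barrier of 14.0 kcal/mol in electronic energy above the minimum at the reactant end of the path at ωB97M-V/def2-TZVP//B3LYP-D3(BJ)/def2-SVP in the gas phase. How far have the forming and breaking bonds come at that saddle point? The two forming and breaking bonds have made 11% of their change in bond order at the transition state, on average: by that measure (under 40% early, over 60% late) it is early; where it lies on the way, in per cent of the stretch, is another measure. The path has a single stage.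

H6 remains the atom to look at, with its distances to B6 and C3. 24% into the stretch of the path in which the bonds change, the electronic energy at B3LYP-D3(BJ)/def2-SVP in the gas phase stands at 15.0 kcal/mol above the minimum at the reactant end of the path; H6-C3 is 1.86 Å long (bond order 0.15), B6-H6 is 1.27 Å long (0.75). The point at 24% of that stretch is not the path's end: its energy stands 53.9 kcal/mol above the minimum at the product end of the path. The calculation finds a reaction energy in electronic energy between the minima at the two ends of the path at B3LYP-D3(BJ)/def2-SVP in the gas phase that comes to -38.9 kcal/mol.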